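Read from the drawn structures, the diene `[CH2:4]=[CH:3][C:2](=[CH2:9])S(C)(=O)=O` carries a methylsulfonyl group on C2, the inner carbon that links the C2-C9 and C3-C4 double bonds. The alkene `[CH2:8]=[CH:7][N+](=O)[O-]` carries a nitro group on C7, while C8 is a plain methylene end.

Which bonds must change? C4-C8 forms and C9-C7 forms. A six-membered carbon ring results, `CS(=O)(=O)[C:2]1=[CH:3][CH2:4][CH2:8][C@@H:7]([N+](=O)[O-])[CH2:9]1`, with the nitro group on a saturated carbon next to C9. At the endo transition state the reacting atoms form a ring of six atoms.

How high should the climb be? The forecaster reasoned that the nitro group pulls density from the alkene and should make the addition easier than for unsubstituted partners. It reasoned that the sulfonyl group on the diene would take part of that benefit back. For the reaction energy, the forecaster expected a strong release from trading two pi bonds for two sigma bonds, and it thought that the substituents would add hardly any stabilisation to the product.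

A convention is needed at this point: barriers are counted from the separated molecules; unless something else is named they are given in electronic energy, in the gas phase, at ωB97M-V/def2-TZVP//B3LYP-D3(BJ)/def2-SVP. For this saddle point the calculation gives a barrier of 13.3 kcal/mol in electronic energy above the separated molecules at ωB97M-V/def2-TZVP//B3LYP-D3(BJ)/def2-SVP in the gas phase. On the height of the climb, the blind forecast of 16.0 kcal/mol for the barrier in electronic energy above the separated molecules at ωB97M-V/def2-TZVP//B3LYP-D3(BJ)/def2-SVP in the gas phase was 2.7 kcal/mol too high. The ring closure itself comes with a -55.4 kcal/mol reaction energy in electronic energy between the separate, relaxed molecules of the two sides at ωB97M-V/def2-TZVP//B3LYP-D3(BJ)/def2-SVP in the gas phase. The blind forecast of -38.0 kcal/mol for the reaction energy in electronic energy between the separate, relaxed molecules of the two sides at ωB97M-V/def2-TZVP//B3LYP-D3(BJ)/def2-SVP in the gas phase was 17.4 kcal/mol too high.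

What does the kind of energy do to the same saddle point? With vibrations at rest included, going from electronic energy to electronic energy with zero-point energy at B3LYP-D3(BJ)/def2-SVP in the gas phase raises the barrier, counted from the separated molecules, by 1.9 kcal/mol. For the thermal step, going from electronic energy to enthalpy at B3LYP-D3(BJ)/def2-SVP in the gas phase moves the barrier, counted from the separated molecules, by 1.0 kcal/mol, which counts as about the same. Free energy is a different matter: going from electronic energy to free energy (harmonic, 1 atm) at B3LYP-D3(BJ)/def2-SVP in the gas phase raises the barrier, counted from the separated molecules, by 15.6 kcal/mol. With the low modes treated after Grimme the result is a barrier of 29.3 kcal/mol in free energy (low modes after Grimme, 1 atm) above the separated molecules at ωB97M-V/def2-TZVP//B3LYP-D3(BJ)/def2-SVP in the gas phase.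

The standard state of a free energy fixes the concentration or pressure at which every species is counted, and for dissolved species the usual choice is one mole per litre. Applied here, that choice yields a barrier of 27.4 kcal/mol in free energy (low modes after Grimme, 1 M) above the separated molecules at ωB97M-V/def2-TZVP//B3LYP-D3(BJ)/def2-SVP in the gas phase.

From where is the count taken? The two partners can form a complex on the way to the saddle point, and from that zero one finds a barrier of 17.3 kcal/mol in electronic energy above the complex of the two partners at ωB97M-V/def2-TZVP//B3LYP-D3(BJ)/def2-SVP in the gas phase. In free energy the same zero leads to a barrier of 20.4 kcal/mol in free energy (low modes after Grimme, 1 atm) above the complex of the two partners at ωB97M-V/def2-TZVP//B3LYP-D3(BJ)/def2-SVP in the gas phase.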